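Let us put the step on the board and look at what sits on the reacting atoms: `N#Cc1ccc([C:3]2=[CH:1][C@@H:5]([B:7]3OCCO3)[CH:4]=[CH:9]2)cc1>>N#Cc1ccc([C:3]2=[CH:9][C@H:4]([B:7]3OCCO3)[CH:5]=[CH:1]2)cc1`. On the left, C5 carries B7 and one hydrogen, and B7 carries two oxygens of its own ring. C5 has C1 and C4 as neighbours. C4 is double-bonded to C9, and C1 is double-bonded to C3. C3 bears the cyanophenyl group. Comparing the two sides, we see that B7-C4 forms and B7-C5 breaks. C5-C1 and C9-C3 rise to double bonds, while C4-C9 and C3-C1 drop to single bonds.

As drawn, from left to right, this step is a [1,5]-sigmatropic shift of a boryl group around a cyclopentadiene ring. The two sides of this step are mirror images of one molecule, which a drawing without stereo marks does not show: the step is degenerate.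

From the structures alone one would expect boron to bridge C4 and C5 equally at the transition state. The forecaster reasoned that the two bonds to boron would change together. It concluded that the transition state would sit at the midpoint of the path. It argued that the shift would be one concerted event with a single saddle point. For the barrier, the forecaster reasoned that the empty p orbital on boron would ease the shift. The forecaster expected the oxygen lone pairs to dampen the electron deficiency of boron and to raise the barrier. It also expected the cyanophenyl group on C3 to stabilise the delocalised transition state somewhat. The forecaster concluded that these effects would balance into one estimate.

Now we turn to the calculation. For the numbers, here the level is B3LYP-D3(BJ)/def2-SVP in the gas phase, energies are told in electronic energy and a barrier is measured from the minimum at the reactant end of the path, save where something else is named. Throughout, by bond order is meant the Wiberg bond order in the IAO basis.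

Let us watch B7-C4 and B7-C5 on the climb: at 25% of the stretch of the path in which the bonds change, the electronic energy at B3LYP-D3(BJ)/def2-SVP in the gas phase is 6.9 kcal/mol above the minimum at the reactant end of the path, with B7-C4 at 2.09 Å (bond order 0.18), B7-C5 at 1.61 Å (0.80).

Where does the transition state lie? 50% of the stretch of the path in which the bonds change lies before the transition state.

How far have the bond changes come there? The blind forecast that the transition state would be central holds: judged by how far the bond changes have come at the transition state, 51% on average (under 40% early, over 60% late), the transition state is central; the per cent of the stretch says where it lies on the way, which is another measure.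

Now the height of the saddle point. The climb comes out as a barrier of 13.4 kcal/mol in electronic energy above the minimum at the reactant end of the path at ωB97M-V/def2-TZVP//B3LYP-D3(BJ)/def2-SVP in the gas phase. The path itself carries a barrier of 13.4 kcal/mol in electronic energy above the minimum at the reactant end of the path at B3LYP-D3(BJ)/def2-SVP in the gas phase. The blind forecast of 20.0 kcal/mol for the barrier in electronic energy above the minimum at the reactant end of the path at B3LYP-D3(BJ)/def2-SVP in the gas phase was 6.6 kcal/mol too high.

Where along the stretch does each boron bond reach its midway mark? B7-C4 is half changed at 48% of the stretch of the path in which the bonds change, and B7-C5 is half changed at 52% of that stretch. As to the sequence of the two bonds, the blind forecast that the two bonds would change together along the path is left without a verdict here.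

The forecast that the path would run in one stage holds: the path has a single stage.

On the descent we return to B7-C4 and B7-C5: at 97% of the stretch of the path in which the bonds change, the electronic energy at B3LYP-D3(BJ)/def2-SVP in the gas phase is 2.7 kcal/mol above the minimum at the reactant end of the path, with B7-C4 at 1.59 Å (bond order 0.85), B7-C5 at 2.27 Å (0.10).

From the point at 97% of that stretch the energy has 2.6 kcal/mol yet to fall to the minimum at the product end of the path. The calculation gives a reaction energy of 0.1 kcal/mol in electronic energy between the minima at the two ends of the path at B3LYP-D3(BJ)/def2-SVP in the gas phase.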